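We write the step on the board, `C[c:5]1[n:9][n:6][n:8](-c2cccc([N+](=O)[O-])c2)[n:1]1>>C[C:5]#[N+:1][N-:8]c1cccc([N+](=O)[O-])c1.[N:9]#[N:6]`, and start with the bonds. Two bonds have to break, C5-N9 and N8-N6. Both lie in the five-membered ring of the reactant. Nothing has to be made between atoms that start out unbonded. What we have to draw anew is the bonding within pairs of neighbours: C5-N1 is a ring bond on the left and a triple bond on the right, and N6-N9 is a ring bond on the left and the triple bond of dinitrogen on the right. The step drawn here, read from left to right, is a loss of dinitrogen from a 2,5-disubstituted tetrazole to a nitrile imine. One molecule goes in and two come out. C5 keeps its methyl group, N8 keeps the aryl ring with its nitro group, and N1 stays bonded to both C5 and N8. On the right, N1 carries a formal positive charge and N8 a formal negative one.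

Two questions are open for us. How high is the saddle point between these two ends? And how much does that number differ from one level to the next? The saddle point and the minima on both sides are optimised at B3LYP-D3(BJ)/def2-SVP, and each further level is a single point on those geometries. Energies are given in electronic energy at B3LYP-D3(BJ)/def2-SVP in the gas phase, unless something else is named, and a barrier is counted from the minimum at the reactant end of the path. On the way from the ring to the saddle point, the calculation finds a barrier in electronic energy above the minimum at the reactant end of the path at B3LYP-D3(BJ)/def2-SVP in the gas phase that comes to 36.9 kcal/mol. Opening the ring to the nitrile imine and dinitrogen comes with a 15.1 kcal/mol reaction energy in electronic energy between the minima at the two ends of the path at B3LYP-D3(BJ)/def2-SVP in the gas phase.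

Now we keep those structures and start a new column on the board. What is the barrier here? We write down a barrier in electronic energy above the minimum at the reactant end of the path at M06-2X/6-31G(d)//B3LYP-D3(BJ)/def2-SVP in the gas phase that comes to 45.2 kcal/mol. For the two ends of the path, the same structures give an 18.6 kcal/mol reaction energy in electronic energy between the minima at the two ends of the path at M06-2X/6-31G(d)//B3LYP-D3(BJ)/def2-SVP in the gas phase. Which way has the barrier shifted, and by how much? Set against B3LYP-D3(BJ)/def2-SVP, M06-2X/6-31G(d)//B3LYP-D3(BJ)/def2-SVP raises the barrier, counted from the minimum at the reactant end of the path, by 8.3 kcal/mol, both in electronic energy in the gas phase.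

The third column on the board stands on the same structures. We ask the same questions, in the same order. For the saddle point, our next entry is a barrier in electronic energy above the minimum at the reactant end of the path at ωB97X-D/6-311+G(d,p)//B3LYP-D3(BJ)/def2-SVP in the gas phase that comes to 43.8 kcal/mol. Beside it we put a 17.5 kcal/mol reaction energy in electronic energy between the minima at the two ends of the path at ωB97X-D/6-311+G(d,p)//B3LYP-D3(BJ)/def2-SVP in the gas phase. And the shift? Set against B3LYP-D3(BJ)/def2-SVP, ωB97X-D/6-311+G(d,p)//B3LYP-D3(BJ)/def2-SVP raises the barrier, counted from the minimum at the reactant end of the path, by 6.9 kcal/mol, both in electronic energy in the gas phase.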